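`[Cl:9][C:2][Cl:7].N#CC[C:8]#[CH:5]`

The question: for the step that joins the two molecules below, what barrier do two kinds of calculation give, and what margin does that leave for a next step of its class? Two chlorine atoms, Cl7 and Cl9, sit on C2 of `[Cl:9][C:2][Cl:7]`; these are the two bonds that C2 has as drawn, and it bears no hydrogen and no formal charge. In `N#CC[C:8]#[CH:5]`, C5 and C8 are joined by a triple bond. C5, the end of the chain, bears one hydrogen, and C8 bears a methylene carbon, which in turn carries the cyano group. The chain thus reads C5, C8, methylene carbon, cyano carbon, nitrogen: five heavy atoms in a row. The product as drawn is `N#CC[C:8]1=[CH:5][C@@:2]1([Cl:9])[Cl:7]`. As drawn, from left to right, this step is an addition of a singlet carbene to an alkyne (a cyclopropene forms).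

The reacting atoms are three: C2 of the one molecule and the two alkyne carbons of the other. The two molecules share no bond as drawn, and the step makes one molecule of them. Two bonds form, C2-C5 and C2-C8, and none breaks. C5-C8 drops from a triple to a double bond. The cyano carbon stands two bonds from C8, and its triple bond to nitrogen is drawn alike on both sides. New in the product is a three-membered ring of C2, C5 and C8 with its double bond between C5 and C8: C2 now bears two ring bonds and both chlorine atoms, C5 its hydrogen, and C8 the methylene carbon.

The geometries come from B3LYP-D3(BJ)/def2-SVP; the barriers, electronic energies in the gas phase, count from the complex of the two partners. From the separated molecules this step's barrier at B3LYP-D3(BJ)/def2-SVP reads -1.3 kcal/mol: the minus sign means that the saddle point lies below them; they first bind to a complex 5.1 kcal/mol below them, and from that complex the barriers here are counted. Keep basis-set superposition in mind: with a double-zeta basis, partners that sit close use each other's basis functions, so the complex and the saddle point both come out a few kcal/mol too low relative to the separated molecules. +3.7 kcal/mol: by so much this step's barrier moves from B3LYP-D3(BJ)/def2-SVP, 3.8 kcal/mol, to ωB97M-V/def2-TZVP, 7.5 kcal/mol. Its class, 111 steps computed alike, has a median of +3.5 kcal/mol for that change, with eight of ten from +2.4 kcal/mol to +5.5 kcal/mol: this step lies inside that span. Add the class's median to a barrier at B3LYP-D3(BJ)/def2-SVP: in eight of ten or more of these steps the sum lay within 2.0 kcal/mol of the barrier at ωB97M-V/def2-TZVP; on a next step of the class allow for as much. For this step too the sum came within the allowance: 7.3 kcal/mol, 0.2 kcal/mol from its barrier at ωB97M-V/def2-TZVP; taken as it is, the barrier at B3LYP-D3(BJ)/def2-SVP misses that at ωB97M-V/def2-TZVP by 3.7 kcal/mol; this step is itself among the 111 steps counted.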